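The ring ligand on ruthenium, the tosyl group and the whole carbon frame of the ketone, fluorobenzyl group included, stay in place on both sides of this step. What does this ruthenium complex do to the ketone, and what does that cost? Start from the drawing of the step: `CC1(C)Cc2noc(Cc3ccc(F)cc3)c2[C:3](=[O:6])C1.[RuH:4]1<-2<-3<-4<-5<-6(<-[cH]7[cH]2[cH]6[cH]5[cH]3[cH]74)<-[NH2:5]CC[N]1S(c1ccc(cc1)C)(=O)=O>>CC1(C)Cc2noc(Cc3ccc(F)cc3)c2[C@@H:3]([OH:6])C1.[Ru:4]<-1<-2<-3<-4<-56([NH:5]CC[N]6S(=O)(=O)c6ccc(C)cc6)<-[cH]6[cH]1[cH]5[cH]4[cH]3[cH]62`

An arrow marks a ligand atom that lends electrons to the metal, and neighbouring carbons with arrows are held side-on as one unit. The ligands on Ru4 at the start include benzene and a tosylated ethylenediamine. Ru4 also carries H4, and N5 of the diamine carries H5, while C3 is the carbonyl carbon, joined to O6 and to the isoxazole ring. What happens here is the reduction of a carbonyl group by a ruthenium hydride and the amine bound beside it. As the drawing has it, C3-H4 and O6-H5 form while Ru4-H4 and N5-H5 break. Energies and coordinates come from the neural network potential OrbMol v2. The two drawn molecules form a single complex at the start and at the end.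

The forecaster was given the drawing, the kind of step, the method and a note on the starting form, but no number. The forecaster reasoned that the hydridic H4 on the metal and the acidic H5 on N5, made more available by the sulfonyl group on the other nitrogen, let C3 and O6 dock in a ring closed through both hydrogens. It expected O6 first to accept a hydrogen bond from H5, with the benzene ring offering a weak attraction to the isoxazole ring on C3. It judged the transfer concerted but asynchronous, and it pictured the saddle point with H4 well on its way and H5 still mostly on N5. It reasoned that a barrier counted from the docked complex had the hydrogen bond already paid for, and it expected a modest climb, with the electron-poor isoxazole making C3 fairly electrophilic while the benzyl group and the ring added some crowding. It expected the alcohol on the unsaturated amido metal to gain some stabilisation from the nitrogen and from a hydrogen bond between the new hydroxyl and N5. It judged that the bonds gained nearly balanced the bonds and conjugation lost, leaving the unsaturated metal to push the energy slightly uphill. It also expected C3-H4 still to be long at the transition state and Ru4-H4 to be only modestly stretched.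

Now turn to the calculation. In the arrangement computed, the aromatic ring on C3 faces the ring ligand of Ru4. At the transition state the hydride lies nearer to carbon than to the metal but still bridges both, and the proton is on the move.

Follow H4 first. At the top of the barrier C3-H4 reads 1.24 Å; the guess for C3-H4 in the transition structure, 1.55 Å, turned out 0.31 Å too long. Ru4-H4 is 1.93 Å at the top of the barrier; the forecast of 1.74 Å for Ru4-H4 at the saddle proved 0.19 Å too short. The angle Ru4-H4-C3 is 153° at the top of the barrier.

Then follow H5. At the top of the barrier N5-H5 comes to 1.14 Å, and O6-H5 is 1.37 Å at the top of the barrier. At the top of the barrier the angle N5-H5-O6 comes to 162°.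

The atoms holding this pair give the last figures. O6-C3 measures 1.33 Å at the top of the barrier, and at the top of the barrier Ru4-N5 stands at 2.10 Å. No bond lengths are given for the start and the end, as too few were checked. A stop on the way, at an ion pair in which only the hydride has moved, is not ruled out by this method, and it would mean a second saddle point.

Now read the energies. OrbMol v2 was fitted to ωB97M-V/def2-TZVPD, and a small network trained at that level on like steps corrected the electronic energies. Zero-point energy is left out of the electronic energies, while a hydrogen moves in this step. Barriers count from the starting minimum, in gas-phase electronic energy. The computation finds a barrier that comes to 20.1 kcal/mol. Only one starting arrangement and conformer of the partners was followed. On the barrier the forecaster named 8.0 kcal/mol, which is 12.1 kcal/mol too low. The step ends 4.7 kcal/mol above its start, and on the end minus the start the forecaster named 3.0 kcal/mol, which is 1.7 kcal/mol too low.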